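`C[Si](C)(C)c1cc[n:4]cc1.[CH2:7]1[O:2][O:5]1`

The bond to be made is N4-O2 and the bonds to be broken are O2-O5 and O2-C7, in the reaction `C[Si](C)(C)c1cc[n:4]cc1.[CH2:7]1[O:2][O:5]1>>C[Si](C)(C)c1cc[n+:4]([O-:2])cc1.[CH2:7]=[O:5]`. As drawn, from left to right, this step is an oxidation of a pyridine at nitrogen to its N-oxide by a dioxirane. The pyridine `C[Si](C)(C)c1cc[n:4]cc1` is a six-membered ring with N4 as its one nitrogen. N4 carries no substituent and no formal charge, and a trimethylsilyl group stands on the ring carbon opposite it, bonded through silicon. The dioxirane `[CH2:7]1[O:2][O:5]1` is a three-membered ring of one methylene carbon, C7, and two oxygens, O2 and O5, each oxygen bonded to the other and to C7. O2 is the oxygen that passes to the nitrogen: N4-O2 forms, O2-O5 breaks and O2-C7 breaks, which opens the three-membered ring. O5-C7 rises to a double bond. New in the product `C[Si](C)(C)c1cc[n+:4]([O-:2])cc1` is the N4-O2 bond: N4 now bears a formal positive charge, and O2, bonded to N4 alone, a formal negative charge. The second product, formaldehyde `[CH2:7]=[O:5]`, has C7 doubly bonded to O5. The geometries come from B3LYP-D3(BJ)/def2-SVP; the barriers, electronic energies in the gas phase, count from the separated molecules. The barrier of this step: 9.1 kcal/mol at B3LYP-D3(BJ)/def2-SVP; 9.4 kcal/mol at B3LYP-D3(BJ)/def2-TZVP; the move, +0.3 kcal/mol. The median move among 33 steps of its class computed alike is +0.9 kcal/mol; eight of ten are found in the span from +0.2 kcal/mol to +2.2 kcal/mol: this step lies inside that span. The median move of the class, +0.9 kcal/mol, falls short of the allowance in size, so the allowance weighs more; for a next step computed alike, put the B3LYP-D3(BJ)/def2-TZVP barrier at the B3LYP-D3(BJ)/def2-SVP barrier plus the class's median, allowance 1.3 kcal/mol: no fewer than eight of ten counted steps lay within the allowance. Before anything is added, this step's two barriers stand 0.3 kcal/mol apart; the sum with the median, 10.0 kcal/mol, is 0.6 kcal/mol off, within the allowance; here the barrier at B3LYP-D3(BJ)/def2-SVP taken as it is lies nearer than the sum. The 33 steps counted do not include this step.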